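`CC(C)=[N+:6]([O-:9])[C@@H:1](C)O`

Note to self: read the drawing and work from there. C1 carries a hydroxyl group, a methyl group and one hydrogen, and its remaining bond goes to N6; N6 also bears O9 and is double-bonded to a carbon with two methyl groups: `CC(C)=[N+:6]([O-:9])[C@@H:1](C)O>>CC(C)=[N:6][O:9][CH:1](C)O`. What changes in this step is this: a carbon-oxygen bond forms and a carbon-nitrogen bond breaks; the class of this step holds steps that start from one molecule, taken from a public data set and computed anew, that share one pattern of such changes with it. In the steps of one class the same bonds change and the same ones share an atom; the members have at most 10 non-hydrogen atoms.

The reactant is a nitrone with a substituted carbon on its nitrogen. N6 has a formal positive charge and O9 a formal negative charge, and O9 is a terminal oxygen, bonded to N6 alone. C1 has four different groups on it and is drawn with a defined configuration in the reactant; the product drawing leaves the configuration at C1 unspecified. Eight non-hydrogen atoms make up the reactant, and neither molecule contains a ring. Worth keeping straight: the two reacting bonds share C1, and the atoms at their other ends, N6 and O9, are bonded to each other. C1-O9 forms and C1-N6 breaks in the same step. The product is an oxime ether: O9 now bridges N6 and C1, C1 bears two oxygens, O9 and the hydroxyl oxygen, beside its methyl group and hydrogen, and both N6 and O9 carry zero formal charge.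

B3LYP-D3(BJ)/def2-SVP for energies, geometries and harmonic frequencies alike, an ideal gas at 298.15 K and 1 atm; in this class one molecule passes through the saddle point, and barriers count from the minimum at the reactant end of the path. To the electronic barrier are added the changes in zero-point energy and thermal enthalpy and the entropy term, which is minus the temperature times the change in entropy. This step has an electronic barrier of 55.7 kcal/mol; in free energy it stands at 52.4 kcal/mol: a correction of -3.3 kcal/mol. -0.9 kcal/mol is the entropy term by itself: translation and nearly all rotation of the single molecule carry through to the saddle point unchanged. -2.3 kcal/mol is the median correction over 137 of the class's steps, and -3.4 kcal/mol to -0.6 kcal/mol holds four in five of them; the step told here lies inside that range. For a further step of the class: its electronic barrier less 2.3 kcal/mol, margin 1.7 kcal/mol: enough in at least four of five counted steps. 55.7 kcal/mol less 2.3 kcal/mol leaves 53.4 kcal/mol; computed: 52.4 kcal/mol; the gap, 1.0 kcal/mol, lies inside the margin.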